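The step is drawn as `C=[C:2](O/[C:5](N)=[CH:8]/C)[NH2:9]>>C=[C:2]1O[C@:5]1(N)[C@@H:8](C)[NH2:9]`. A class here gathers steps in which the same bonds change; in this step a carbon-carbon bond forms, a carbon-nitrogen bond forms, a carbon-nitrogen bond breaks and a carbon-carbon double bond becomes a single bond; its fellow members are steps that start from one molecule, from two public data sets, recomputed here. For the class it counts which bonds change and which of them share an atom, nothing else in the molecule; no member has more than 10 non-hydrogen atoms.

As drawn, the reactant is an open chain with one oxygen atom at its centre, and that oxygen links C2 to C5. C2 carries a methylene end through a double bond and the amino group of N9 through a single bond. C5 carries a second amino group, which has no label, and is double-bonded to C8. C8 carries one hydrogen and a methyl group. The two carbons on either side of the oxygen share no direct bond in the reactant. In the step, C2-N9 breaks and C5-C2 forms between those two carbons. N9-C8 forms, and C5-C8 drops to a single bond. At the saddle point the reacting atoms C2, C5, C8 and N9 form a ring of four atoms.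

The product holds a new ring of three atoms, made up of C2, the oxygen and C5, and C2 bears the methylene end beside its two ring bonds. C5 now bears its amino group and C8 as a side chain. C8 now bears N9 as an amino group, beside its hydrogen and its methyl group. Both C5 and C8 are drawn as stereocentres in the product.

Gas phase, electronic energies, barriers from the minimum at the reactant end of the path; the geometries come from B3LYP-D3(BJ)/def2-SVP. Between B3LYP/def2-SVP and B3LYP-D3(BJ)/def2-SVP this step's barrier moves by -0.7 kcal/mol: from 82.8 kcal/mol to 82.1 kcal/mol. Eight of ten of the 182 steps of its class computed alike show a move between -1.8 kcal/mol and +0.2 kcal/mol, with a median of -0.7 kcal/mol: this step lies inside that span. The class moves by -0.7 kcal/mol in the median, by less than its allowance; on a single step the median may help or not; the barrier at B3LYP-D3(BJ)/def2-SVP of a next step computed alike is estimated by its barrier at B3LYP/def2-SVP with the class's median added, give or take 1.1 kcal/mol: eight of ten or more of the counted steps lay inside. Left as it stands, this step's 82.8 kcal/mol at B3LYP/def2-SVP lies 0.7 kcal/mol from its barrier at B3LYP-D3(BJ)/def2-SVP; the class's median added gives a sum of 82.1 kcal/mol, 0.0 kcal/mol away: within the allowance. The 182 steps counted include this step.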